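The groups at the reacting atoms can be read straight off the drawing, `[CH3:4][OH:7].c1coc(C[CH:1]=[O:8])c1>>[CH2:4]=[O:7].c1coc(C[CH2:1][OH:8])c1`. On the left stand methanol, `CO`, and an aldehyde, `O=CCc1ccco1`. On the right stand formaldehyde, `C=O`, and an alcohol, `OCCc1ccco1`. As drawn, from left to right, this step is an uncatalysed transfer of two hydrogens from an alcohol to a carbonyl group.

Take the methanol end. C4 carries three hydrogens, H4 among them, and the oxygen O7, and it bears no carbon group at all. O7 carries H7 and has C4 as its one other neighbour. Now the aldehyde end. C1 carries one hydrogen, the doubly bonded oxygen O8 and a methylene group. O8 has no other neighbour. That methylene group is the one carbon standing between C1 and a furan ring, and it is attached to the ring carbon next to the ring oxygen. The furan ring has five members, four carbons and one oxygen.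

Two bonds form in this step and two break, and each hydrogen crosses from one partner to the other. H4 goes from carbon to carbon: H4-C4 breaks and H4-C1 forms. H7 goes from oxygen to oxygen: O7-H7 breaks and H7-O8 forms. On the methanol side, C4 keeps its other two hydrogens and stays bonded to O7, and C4-O7 rises to a double bond, which gives formaldehyde. On the aldehyde side, C1-O8 drops to a single bond. C1 then carries two hydrogens, the methylene group and O8, and O8 carries the former H7, which gives the alcohol. The furan ring and the methylene group are drawn the same on both sides, and no carbon-carbon bond forms or breaks anywhere in the step. The two partners go in as separate molecules and come out as separate molecules, with a pair of hydrogens exchanged between them. The four bonds to hydrogen, H4-C4, H4-C1, O7-H7 and H7-O8, are the bonds that make up this step.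

How far a bond has come means the share that it has made of its change in Wiberg bond order between the path's two ends; energies are electronic, at B3LYP-D3(BJ)/def2-SVP, in the gas phase, counted from the complex of the two partners. 32.3 kcal/mol up to the saddle point, +6.5 kcal/mol from end to end of the path. The saddle point has H4-C1 at 1.34 Å (bond order 0.47), H7-O8 at 1.18 Å (bond order 0.45), H4-C4 at 1.34 Å (bond order 0.47) and O7-H7 at 1.20 Å (bond order 0.43). On the mean the four forming and breaking bonds have come 50% of their way at the saddle point; the 125 steps of its class computed alike show a median of 51%, eight of ten between 48% and 53%: this step lies inside that span. Cut in two at their median reaction energy, +6.0 kcal/mol, these steps part so: the less uphill half has its saddle points at a median of 50%, the other half at 52%: in this class the bonds have come less far at the saddle points of the less uphill steps; this step is of the more uphill half. Its class beside two others computed alike, in the order of their median reaction energies; each gives that median and the median of how far the bonds have come at the saddle points: 132 steps of the kind a 1,3-dipolar cycloaddition of a nitrile oxide to an alkyne: -76.2 kcal/mol, 18%; 617 steps of the kind a hetero-Diels-Alder reaction of a diene with a heterodienophile: -15.4 kcal/mol, 43%; this step's own class, 125 steps: +6.0 kcal/mol, 51%. On a next step of this step's class allow for 3 points to either side of the class's median: eight of ten or more of its steps lie within that; less far the less uphill that next step is.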